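The bonds I have to make can be read straight from the drawing: in `C[C:1](=[CH2:6])[C:4](F)=[CH2:3].Clc1cccc(C[CH:9]=[O:5])c1>>C[C:1]1=[C:4](F)[CH2:3][C@H:9](Cc2cccc(Cl)c2)[O:5][CH2:6]1`, C3-C9 forms and C6-O5 forms. The other drawn changes come with them. C3-C4 drops to a single bond, C1-C6 drops to a single bond, C9-O5 drops to a single bond, and C4-C1 rises to a double bond. No bond has to be cut outright, and the carbon skeleton of each starting molecule stays whole. The fluorine stays on C4, the methyl group stays on C1, and the chlorobenzyl group stays on C9. The product ring holds six atoms: C1, C4, C3, C9, O5 and C6. As drawn, from left to right, this step is a hetero-Diels-Alder reaction of a diene with a heterodienophile.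

In the calculation, the reacting atoms at the saddle point form a ring of six atoms, and the shape is endo. That saddle point and the minima on both sides were optimised at B3LYP-D3(BJ)/def2-SVP. Every other level I quote is a single point on those same structures. Anyone who takes a barrier from a paper has plain questions to ask here. How much does the number differ from level to level? Which way does the shift go at each level? How high is the barrier at each one, and what reaction energy goes with it?

Unless something else is named, barriers are counted from the separated molecules and given in electronic energy, in the gas phase, at B3LYP-D3(BJ)/def2-SVP.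

Now the shifts, each taken from the level of the optimisation. I begin with the two levels whose names start like that one. From B3LYP-D3(BJ)/def2-SVP to B3LYP/6-31G(d)//B3LYP-D3(BJ)/def2-SVP the barrier, counted from the separated molecules, rises by 12.6 kcal/mol; both barriers are in electronic energy in the gas phase. Then the basis set alone changes, and from B3LYP-D3(BJ)/def2-SVP to B3LYP-D3(BJ)/def2-TZVP//B3LYP-D3(BJ)/def2-SVP the barrier, counted from the separated molecules, rises by 6.7 kcal/mol; both barriers are in electronic energy in the gas phase. Three further names remain. From B3LYP-D3(BJ)/def2-SVP to M06-2X/6-311+G(d,p)//B3LYP-D3(BJ)/def2-SVP the barrier, counted from the separated molecules, rises by 7.2 kcal/mol; both barriers are in electronic energy in the gas phase. For the next name, from B3LYP-D3(BJ)/def2-SVP to PBE0-D3(BJ)/def2-TZVP//B3LYP-D3(BJ)/def2-SVP the barrier, counted from the separated molecules, rises by 4.0 kcal/mol; both barriers are in electronic energy in the gas phase. For the third name, from B3LYP-D3(BJ)/def2-SVP to ωB97X-D/def2-TZVP//B3LYP-D3(BJ)/def2-SVP the barrier, counted from the separated molecules, rises by 9.3 kcal/mol; both barriers are in electronic energy in the gas phase.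

With the shifts in hand, the barriers themselves can stand in the same order. Keeping the structures of the saddle point and of the minima on both sides as B3LYP-D3(BJ)/def2-SVP gave them, the barrier in electronic energy above the separated molecules in the gas phase is 14.1 kcal/mol at B3LYP-D3(BJ)/def2-SVP, 26.7 kcal/mol at B3LYP/6-31G(d), 20.8 kcal/mol at B3LYP-D3(BJ)/def2-TZVP, 21.3 kcal/mol at M06-2X/6-311+G(d,p), 18.1 kcal/mol at PBE0-D3(BJ)/def2-TZVP and 23.4 kcal/mol at ωB97X-D/def2-TZVP.

Now the energy of the complete step, from the separate starting molecules to the ring. Here the calculation gives a reaction energy of -29.2 kcal/mol at B3LYP-D3(BJ)/def2-SVP in the gas phase, in electronic energy, between the separate, relaxed molecules of the two sides. Beside that stand a reaction energy of -22.8 kcal/mol at B3LYP/6-31G(d)//B3LYP-D3(BJ)/def2-SVP in the gas phase, in electronic energy, between the separate, relaxed molecules of the two sides and a reaction energy of -22.3 kcal/mol at B3LYP-D3(BJ)/def2-TZVP//B3LYP-D3(BJ)/def2-SVP in the gas phase, in electronic energy, between the separate, relaxed molecules of the two sides. The remaining names begin with a reaction energy of -30.3 kcal/mol at M06-2X/6-311+G(d,p)//B3LYP-D3(BJ)/def2-SVP in the gas phase, in electronic energy, between the separate, relaxed molecules of the two sides. Then there is a reaction energy of -32.6 kcal/mol at PBE0-D3(BJ)/def2-TZVP//B3LYP-D3(BJ)/def2-SVP in the gas phase, in electronic energy, between the separate, relaxed molecules of the two sides. The round closes with a reaction energy of -28.7 kcal/mol at ωB97X-D/def2-TZVP//B3LYP-D3(BJ)/def2-SVP in the gas phase, in electronic energy, between the separate, relaxed molecules of the two sides.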